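In `CC[C:3]#[N+:5][O-:2].O=C/[CH:1]=[CH:8]/c1ccco1>>CC[C:3]1=[N:5][O:2][C@@H:1](C=O)[C@@H:8]1c1ccco1`, an ethyl group sits on C3 of the nitrile oxide, a formyl group sits on C1 of the alkene, and a furan ring sits on C8 of the alkene. As drawn, from left to right, this step is a 1,3-dipolar cycloaddition of a nitrile oxide to an alkene.

In the nitrile oxide, C3 is triply bonded to N5, and N5 is singly bonded to O2. As drawn, N5 carries a formal positive charge and O2 a formal negative charge. The ethyl group is the one further substituent on this chain of three atoms, and it stands on the carbon end. In the alkene, C1 and C8 are joined by a double bond, and each of them carries one hydrogen. The formyl group is attached to C1 through its carbon, and its carbon-oxygen double bond stands directly next to the alkene. The furan ring is joined to C8 through the ring carbon next to the ring oxygen. The double bond is drawn trans, with the formyl group and the furan ring on opposite sides of it.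

The two ends of the three-atom chain bond to the two ends of the alkene. The C3-C8 bond forms, and the O2-C1 bond forms. C3-N5 drops to a double bond, and C8-C1 drops to a single bond. The product `CC[C:3]1=[N:5][O:2][C@@H:1](C=O)[C@@H:8]1c1ccco1` holds a new five-membered ring of C3, N5, O2, C1 and C8, and it is drawn free of formal charges. In it, C3 bears the ethyl group, C1 bears the formyl group and a hydrogen, and C8 bears the furan ring and a hydrogen, which makes C1 and C8 stereocentres.

In this class two molecules meet at the saddle point; level, geometries and harmonic frequencies: B3LYP-D3(BJ)/def2-SVP, gas phase; both barriers count from the separated molecules. Added here is the change in zero-point energy, the energy that a molecule's vibrations keep even at absolute zero. A correction of +0.9 kcal/mol leads from 8.3 kcal/mol in electronic energy to 9.2 kcal/mol with zero-point energy. 1,460 reactions of the class are counted: their median correction is +0.8 kcal/mol, and four of five run from +0.2 kcal/mol to +1.2 kcal/mol. For a further reaction of the class: its electronic barrier plus 0.8 kcal/mol, margin 0.6 kcal/mol: enough in at least four of five counted reactions. For this reaction the sum is 9.1 kcal/mol, the computed barrier 9.2 kcal/mol: a gap of 0.1 kcal/mol, inside the margin.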